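I read the drawing before anything else. The trifluoromethyl reaction is `O=c1o[cH:4][cH:6][cH:5][c:3]1C(F)(F)F.CS[C:8]#[C:9]C>>CS[C:8]1=[C:9](C)[C@@H:4]2OC(=O)[C@@:3]1(C(F)(F)F)[CH:5]=[CH:6]2`. The chloro member swaps one group: its ring partner is `O=c1occcc1Cl`, and the alkyne stays `CC#CSC`.

The varied group sits on C3. That carbon is a reacting atom: it gains a bond to C8. C8 carries the methylthio group, and C9 carries a methyl group. C4 is the ring carbon bonded to the ring oxygen, and it gains a bond to C9. I count two new bonds, C3-C8 and C4-C9. C5-C6 rises to a double bond in the product, while C3-C5 and C4-C6 drop to single bonds and C8-C9 drops from a triple to a double bond.

The forecaster reasoned that the ring would supply the empty orbital and the alkyne the electrons. It reasoned that the barrier would fall as the ring became more electron-poor. The forecaster judged that the trifluoromethyl group would pull the empty orbital down further than chlorine. It expected that group to stabilize charge building at C3 better as well. The forecaster concluded that the trifluoromethyl member would have the lower barrier, and it guessed a size for that gap.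

I need energies now. The level is ωB97M-V/def2-TZVP//B3LYP-D3(BJ)/def2-SVP in the gas phase and the energies are given in electronic energy, unless something else is named; a barrier is counted from the separated molecules. The blind forecast that the trifluoromethyl member would have the lower barrier does not hold: the barrier in electronic energy above the separated molecules at ωB97M-V/def2-TZVP//B3LYP-D3(BJ)/def2-SVP in the gas phase for the trifluoromethyl member, 23.9 kcal/mol, is higher than that for the chloro member, 21.7 kcal/mol. From one member to the other, the barrier in electronic energy above the separated molecules at ωB97M-V/def2-TZVP//B3LYP-D3(BJ)/def2-SVP in the gas phase of the trifluoromethyl member lies 2.2 kcal/mol above that of the chloro member. Now the size of the gap. The blind forecast of 2.5 kcal/mol for the gap by which the trifluoromethyl member would lie below the other, both barriers taken in electronic energy above the separated molecules at ωB97M-V/def2-TZVP//B3LYP-D3(BJ)/def2-SVP in the gas phase, came out 4.7 kcal/mol too large. One more pair of barriers comes from the method behind the geometries: the barrier in electronic energy above the separated molecules at B3LYP-D3(BJ)/def2-SVP in the gas phase for the trifluoromethyl member, 16.3 kcal/mol, is higher than that for the chloro member, 14.8 kcal/mol.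

Now the transition states. I go one bond at a time. The varied group stands on C3. I take C3-C8 now, the bond that reaches that carbon. C3-C8 at the transition state of the trifluoromethyl member, 2.95 Å, is longer than that bond at the transition state of the chloro member, 2.67 Å.

Next I want to know how far each bond has come. Bond orders are Wiberg bond orders in the IAO basis, at B3LYP-D3(BJ)/def2-SVP. For the same bond, the share of its change in bond order that C3-C8 has made at the transition state of the chloro member, 17%, and that at the transition state of the trifluoromethyl member, 13%, are about the same.

Then I turn to the other new bond, C4-C9, at the ring carbon beside the oxygen. C4-C9 at the transition state of the trifluoromethyl member, 1.90 Å, is shorter than that bond at the transition state of the chloro member, 2.00 Å. On its progress, the share of its change in bond order that C4-C9 has made at the transition state of the chloro member, 47%, is smaller than that at the transition state of the trifluoromethyl member, 53%.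

Inside each member I compare the two new bonds. Chloro comes first. C4-C9 is further along than C3-C8 at the transition state of the chloro member. Then trifluoromethyl. At the transition state of the trifluoromethyl member, C3-C8 is less advanced than C4-C9. I place both on the path. The transition state is early in both members.

Where does the step end? The reaction energy in electronic energy between the separate, relaxed molecules of the two sides at ωB97M-V/def2-TZVP//B3LYP-D3(BJ)/def2-SVP in the gas phase for the chloro member, -37.1 kcal/mol, and that for the trifluoromethyl member, -37.4 kcal/mol, are about the same.

One question remains. Does the C4-C9 distance at the transition state go along with the barrier here?

In this pair the lower barrier in electronic energy above the separated molecules at ωB97M-V/def2-TZVP//B3LYP-D3(BJ)/def2-SVP in the gas phase goes with the longer C4-C9 distance at the transition state.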